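What barrier and what transition state belong to the step `CCn1c2c(c(C)c(F)c(c2)N2C[C@H](CC2)CN([C:3]([O:4][C:6]([CH3:8])(C)C)=[O:7])CC)c(=O)c(c1)C(O)=O>>Cc1c(F)c(cc2n(CC)cc(c(=O)c12)C(O)=O)N1C[C@@H](CN([C:3]([OH:7])=[O:4])CC)CC1.C[C:6](=[CH2:8])C`?

The forecaster pictured O7 as an internal base in a single concerted act. It reasoned that the tertiary center C6 should stabilize positive charge very well, so the carbon-oxygen bond should run ahead of the proton transfer. The forecaster pictured the transition state as a tight ion pair, with a cation-like fragment sitting on a carbamate-like anion. The forecaster argued that the nitrogen lone pair should make O7 more basic than in a simple ester, and that this should lower the barrier relative to a tert-butyl acetate. The forecaster expected only weak polarization from the remote rest of the molecule. It reasoned that the gas phase would offer nothing to stabilize the charge separation, and that this would raise the barrier. The forecaster judged that the entropy term would be small, since the frozen rotors and the loosened bond should roughly cancel. The forecaster expected O4-C6 to be greatly stretched, in keeping with the ion-pair character. It reasoned that the cation-like methyl hydrogens should be very acidic and that O7 should be a good acceptor. The proton should then sit around the middle of its transfer or somewhat beyond it. O7-H8 should be clearly longer than a finished hydroxyl bond.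

Read left to right, the step is a loss of isobutene from a tert-butyl carbamate. In the reactant, O4 joins the carbonyl carbon C3 to the tertiary carbon C6, O7 is the carbonyl oxygen on C3, and C8 is one of the three methyl carbons on C6. As drawn, O7-H8 forms, while O4-C6 and C8-H8 break. C3-O7 drops to a single bond, C3-O4 rises to a double bond, and C6-C8 rises to a double bond.

Behind the coordinates and energies stands OrbMol v2 (a neural network potential). The potential was fitted to ωB97M-V in def2-TZVPD. The electronic energies were corrected by a small network taught on related steps at the potential's target DFT level. Energies are gas-phase free energy (Grimme's treatment of low modes, 1 atm and 298 K), counted from the path's first minimum.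

The step faces a barrier of 36.2 kcal/mol. The blind guess of 35.0 kcal/mol for the barrier ended up 1.2 kcal/mol too low. The balance of the step comes to a 7.9 kcal/mol reaction energy between the path's two minima, the products lying together as one complex. One starting conformer lies behind the barrier.

Now the structure of the saddle point. The bond orders are of Wiberg's kind, from GFN2-xTB. For the bonds that form or break, the calculation shows an O7-H8 bond order of 0.28 in the transition state, an O4-C6 bond order of 0.22 and a C8-H8 bond order of 0.54. In this structure the proton is less far along in its transfer than the forecaster expected. The same structure has a C3-O7 bond order of 1.34, a C3-O4 bond order of 1.40 and a C6-C8 bond order of 1.35.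

The lengths come next. The reactant has O4-C6 at 1.47 Å in the path's first minimum and C8-H8 measuring 1.09 Å at the reactant end. Opposite these comes C8-H8 measuring 1.25 Å in the transition state. Next comes O4-C6 measuring 2.17 Å in the transition state. The guess of 2.40 Å for O4-C6 proved 0.23 Å too long. The product has O7-H8 of length 0.98 Å at the end of the path, set beside an O7-H8 separation of 1.40 Å at the transition state. The guess of 1.30 Å for O7-H8 came out 0.10 Å too short. The thermal terms stem from the uncorrected potential.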